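Look at the ring of atoms in which the bonds change, in the step `Cl[C:3]1=[CH:8]C[CH:9]=[CH:2]1.Fc1ccc([CH:5]=[O:7])cc1>>Fc1ccc([C@H:5]2[C@H:9]3C[C@H:8]([C:3](Cl)=[CH:2]3)[O:7]2)cc1`. At the transition state six reacting atoms make up this ring, C9, C2, C3, C8, O7 and C5, and its shape is exo. C5 and O7 are the carbon and the oxygen of the aldehyde group, and C3 carries the chlorine. The methylene carbon between C8 and C9 stands outside this ring.

The step drawn here, read from left to right, is a hetero-Diels-Alder reaction of a diene with a heterodienophile.

Which bonds change? Two bonds form, C9-C5 and C8-O7. C2-C3 rises to a double bond, and C9-C2, C3-C8 and C5-O7 each drop to a single bond.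

How high does the saddle point of this change lie? The level is ωB97M-V/def2-TZVP//B3LYP-D3(BJ)/def2-SVP in the gas phase, the energies are given in electronic energy and a barrier is counted from the separated molecules, unless something else is named. The calculation places the saddle point at a barrier of 23.4 kcal/mol above the separated molecules, in electronic energy at ωB97M-V/def2-TZVP//B3LYP-D3(BJ)/def2-SVP in the gas phase.

What becomes of that number as the kind of energy changes? With zero-point energy the same saddle point has a barrier of 25.2 kcal/mol above the separated molecules, in electronic energy with zero-point energy at ωB97M-V/def2-TZVP//B3LYP-D3(BJ)/def2-SVP in the gas phase. Enthalpy gives a barrier of 24.5 kcal/mol above the separated molecules, in enthalpy at ωB97M-V/def2-TZVP//B3LYP-D3(BJ)/def2-SVP in the gas phase. Free energy brings a barrier of 38.5 kcal/mol above the separated molecules, in free energy (harmonic, 1 atm) at ωB97M-V/def2-TZVP//B3LYP-D3(BJ)/def2-SVP in the gas phase.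

The treatment of low modes after Grimme gives each vibration an entropy between that of a harmonic oscillator and that of a free rotor, the closer to the rotor the softer the vibration, while zero-point energy and enthalpy stay harmonic. This treatment yields a barrier of 39.4 kcal/mol above the separated molecules, in free energy (low modes after Grimme, 1 atm) at ωB97M-V/def2-TZVP//B3LYP-D3(BJ)/def2-SVP in the gas phase. A change of standard state leaves a barrier of 37.5 kcal/mol above the separated molecules, in free energy (low modes after Grimme, 1 M) at ωB97M-V/def2-TZVP//B3LYP-D3(BJ)/def2-SVP in the gas phase. The harmonic treatment at that standard state has a barrier of 36.6 kcal/mol above the separated molecules, in free energy (harmonic, 1 M) at ωB97M-V/def2-TZVP//B3LYP-D3(BJ)/def2-SVP in the gas phase.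

From where is the barrier counted? The two partners also form a complex, and that complex is a second zero. Seen from there, the saddle point has a barrier of 30.4 kcal/mol above the complex of the two partners, in electronic energy at ωB97M-V/def2-TZVP//B3LYP-D3(BJ)/def2-SVP in the gas phase. The free energy with the low modes treated gives a barrier of 33.3 kcal/mol above the complex of the two partners, in free energy (low modes after Grimme, 1 atm) at ωB97M-V/def2-TZVP//B3LYP-D3(BJ)/def2-SVP in the gas phase.

How far apart do the two zeros lie? Counted from the complex of the two partners the barrier in electronic energy at B3LYP-D3(BJ)/def2-SVP in the gas phase is 9.4 kcal/mol higher than counted from the separated molecules. Keep basis-set superposition in mind: with a double-zeta basis, partners that sit close use each other's basis functions, so the complex and the saddle point both come out a few kcal/mol too low relative to the separated molecules.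

Where does the step lead? The path shows a 4.0 kcal/mol reaction energy between the minima at the two ends of the path, in electronic energy at B3LYP-D3(BJ)/def2-SVP in the gas phase. The step has a -1.6 kcal/mol reaction energy between the minima at the two ends of the path, in electronic energy at ωB97M-V/def2-TZVP//B3LYP-D3(BJ)/def2-SVP in the gas phase.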